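`C[C:9]1(C)[O:3][CH:7]=[C:8]1C1OCCO1`

Groups around the reacting atoms, as drawn: two methyl groups on C9, one hydrogen on C7, and on C8 a cyclic acetal, bonded through the carbon that lies between its two oxygens. The reaction to keep in mind: `C[C:9]1(C)[O:3][CH:7]=[C:8]1C1OCCO1>>C[C:9](C)=[C:8](C1OCCO1)[CH:7]=[O:3]`.

The reactant is a four-membered ring of one oxygen and three carbons, with one carbon-carbon double bond inside the ring. The acetal ring hanging off it has five atoms. Going round the small ring by labels: O3 links C9 and C7, C7 and C8 share the double bond, and C8 connects back to C9, which carries no hydrogen.

Now the change. O3-C9 breaks and the small ring opens. No pair of atoms gets newly joined; the rest is bond order shifting along the chain of O3, C7, C8 and C9. O3-C7 rises to a double bond, and C7 is now an aldehyde carbon. C7-C8 drops to a single bond. C8-C9 rises to a double bond, and C9 is now an alkene carbon. The product is an open-chain unsaturated aldehyde.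

For this reaction's class there is a card (the numbers of one class's reactions, counted together), made from 58 reactions that we computed ourselves; as drawn, each is a four-electron ring opening of a 2H-oxete; all of them start from 2H-oxete, 3-methyl-2H-oxete, or a 2,2-dimethyl-2H-oxete with a group at position 3. The setting: electronic energy, ωB97M-V/def2-TZVP//B3LYP-D3(BJ)/def2-SVP, the gas phase; a barrier is measured from the minimum at the reactant end of the path. 27.9 kcal/mol is the card's median barrier, and 25.6 kcal/mol to 30.1 kcal/mol holds eight of ten of its barriers. Estimating each member by the median of all the others gives a mean absolute error of 1.4 kcal/mol, and 76% of the members come out within two kcal/mol. For this reaction the estimate, the median of the other members, is 28.0 kcal/mol. Computed for this reaction itself, the barrier is 26.8 kcal/mol. Against the card's middle eight tenths this barrier lies inside the span. At 1.2 kcal/mol too high, the estimate's miss is about as large as the card's mean error of 1.4 kcal/mol. At the saddle point, O3-C9 measures 2.06 Å to 2.12 Å in eight of ten of the card's reactions, 2.09 Å by the card's estimate and 2.11 Å in the calculation.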